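How do I work through this step from the drawn structures: `c1(c(c(C(=O)/[CH:5]=[CH:7]/c2ccc(s2)C)ccc1OC)O)O.C1[CH:6]=[CH:4][CH:1]=[CH:3]1.C1C(NC(Nc2cc(cc(C(F)(F)F)c2)C(F)(F)F)=S)CCCC1>>c1(ccc(C(=O)[C@H:5]2[C@H:3]3C[C@H:6]([CH:4]=[CH:1]3)[C@@H:7]2c2sc(C)cc2)c(c1O)O)OC.c1(C(F)(F)F)cc(cc(c1)NC(=S)NC1CCCCC1)C(F)(F)F`?

Begin with the bonds. C7-C6 forms and C5-C3 forms, which gives two new bonds between the substrate and the cyclopentadiene. C5-C7 drops to a single bond. In the cyclopentadiene, C6-C4 and C1-C3 each drop to a single bond, and C4-C1 rises to a double bond. In kind, the step is a Diels-Alder reaction of an unsaturated carbonyl compound with a thiourea beside it.

Now look at what sits on the reacting atoms. C5 bears the carbonyl group, and that carbonyl carbon also bears an aryl ring with two hydroxyl groups and a methoxy group. C7 bears a thiophene ring with a methyl group on it. C6 and C3 are both bonded to the methylene carbon of the cyclopentadiene, and in the product that carbon bridges them. The aryl cyclohexyl thiourea is drawn the same on both sides, with two trifluoromethyl groups on its aryl ring. One definition will help below: the bond orders are of Wiberg's kind, computed with GFN2-xTB.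

That leaves three things open. How long are the two forming bonds at the transition state, and is one of them shorter? What bond orders do the reacting bonds have there? How high does the barrier lie, and where does the step finish? A neural network potential named OrbMol v2 gave both energies and geometries. The potential aims to copy ωB97M-V with def2-TZVPD. A small network trained on like steps at the potential's target DFT level corrected geometries and energies alike.

Take the lengths. C7-C6 in the transition state, 2.11 Å, is shorter than C5-C3, 2.33 Å. For comparison, the product shows C7-C6 measuring 1.57 Å at the end of the path and a C5-C3 distance of 1.58 Å at the product end.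

Turn to the bond orders. The forming bonds carry a bond order of 0.35 for C7-C6 at the saddle point and a bond order of 0.24 for C5-C3. The substrate's alkene has a bond order of 1.38 for C5-C7. The two alkene units of the cyclopentadiene show a bond order of 1.43 for C6-C4 and a bond order of 1.50 for C1-C3. The link between them carries a bond order of 1.39 for C4-C1.

Now the height. Gas-phase electronic energy is meant, measured from the starting minimum; in that minimum the molecules lie together as a single complex. The computation yields an activation barrier of 20.0 kcal/mol. For the step as a whole it puts a -19.0 kcal/mol reaction energy from one end of the path to the other, the products lying together as one complex. Only one starting conformer and arrangement of the partners was followed. The carbonyl group on the alkene lies away from the diene (exo), and the other approach is not told here.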